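Start with what you can read off the drawing. Here is the trifluoromethyl member: `FC(F)(F)[C:4]([CH:6]=[C:5]=[O:10])=[O:3].C1C[C:1](=[O:7])C1>>FC(F)(F)[C:4]1=[CH:6][C:5](=[O:10])[O:7][C:1]2(CCC2)[O:3]1`. The ethyl member starts from `CC[C:4](=[O:3])[CH:6]=[C:5]=[O:10]` and the same ketone, `[O:7]=[C:1]1CCC1`. What differs? Only the group on C4. Which atoms react? Two bonds form, O3-C1 and C5-O7, and the product as drawn has a six-membered ring joined at a spiro carbon to the four-membered ring. Now place the group. C4 forms no new bond itself, but it is bonded to O3, and C6 stands between C4 and C5.

What should the group do? The forecaster reasoned that the attack of O7 on C5 would set the barrier. It thought that an ethyl group would make C5 a somewhat poorer acceptor and that a trifluoromethyl group would make C5 a better one. The forecaster expected a trifluoromethyl group to weaken O3 as a donor toward C1, but it judged this loss minor because that bond would form late. The forecaster concluded that the trifluoromethyl member would have the lower barrier, and it guessed a size for the gap.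

The level is ωB97M-V/def2-TZVP//B3LYP-D3(BJ)/def2-SVP in the gas phase and the energies are given in electronic energy, unless something else is named; a barrier is counted from the separated molecules. The blind forecast that the trifluoromethyl member would have the lower barrier holds: the barrier in electronic energy above the separated molecules at ωB97M-V/def2-TZVP//B3LYP-D3(BJ)/def2-SVP in the gas phase for the trifluoromethyl member, 0.5 kcal/mol, is lower than that for the ethyl member, 2.9 kcal/mol. On the size of the gap, the blind forecast of 3.0 kcal/mol for the gap by which the trifluoromethyl member would lie below the other, both barriers taken in electronic energy above the separated molecules at ωB97M-V/def2-TZVP//B3LYP-D3(BJ)/def2-SVP in the gas phase, came out 0.6 kcal/mol too large, which counts as a hit. In the calculation, the barrier in electronic energy above the separated molecules at ωB97M-V/def2-TZVP//B3LYP-D3(BJ)/def2-SVP in the gas phase of the ethyl member lies 2.4 kcal/mol above that of the trifluoromethyl member.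

Now go to the transition states. By bond order is meant the Wiberg bond order in the IAO basis, by charge the IAO charge, at B3LYP-D3(BJ)/def2-SVP. The transition state is early in both members. How long is O3-C1, the bond at the atom beside the group? O3-C1 at the transition state of the trifluoromethyl member, 2.27 Å, is longer than that bond at the transition state of the ethyl member, 2.20 Å. Now C5-O7, the other new bond: how long is it? C5-O7 at the transition state of the trifluoromethyl member, 1.84 Å, is shorter than that bond at the transition state of the ethyl member, 1.91 Å.

Read each member on its own now, beginning with the trifluoromethyl one. O3-C1 at the transition state of the trifluoromethyl member, 2.27 Å, is longer than C5-O7, 1.84 Å, and C5-O7 is further along than O3-C1 at the transition state of the trifluoromethyl member. Then comes the ethyl member: C5-O7 at the transition state of the ethyl member, 1.91 Å, is shorter than O3-C1, 2.20 Å.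

What charge does O7, the oxygen of the ketone, carry at this point? The charge on O7 at the transition state of the ethyl member, -0.36 e, is more negative than that at the transition state of the trifluoromethyl member, -0.33 e. For the other reacting atoms, the two members are about the same in the charge on O3, the charge on C5 and the charge on C1, all at the transition state.

Where does the step end? The reaction energy in electronic energy between the separate, relaxed molecules of the two sides at ωB97M-V/def2-TZVP//B3LYP-D3(BJ)/def2-SVP in the gas phase for the trifluoromethyl member, -29.1 kcal/mol, and that for the ethyl member, -29.3 kcal/mol, are about the same.

Does the barrier go along with the O3-C1 distance at the transition state?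

In this pair the lower barrier in electronic energy above the separated molecules at ωB97M-V/def2-TZVP//B3LYP-D3(BJ)/def2-SVP in the gas phase goes with the longer O3-C1 distance at the transition state.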